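In `CCC[C:5]1=[C:3](C)[CH2:6][O:4][C:2](=O)[CH2:7]1>>CCC[C:5]([C:3](C)=[CH2:6])=[CH2:7].O=[C:2]=[O:4]` the bonds to be broken are C7-C2 and C6-O4, and the double bonds to be made are C7-C5, C3-C6 and O4-C2. As drawn, from left to right, this step is a retro-hetero-Diels-Alder loss of carbon dioxide from a 3,6-dihydro-2-pyranone to a diene. The reactant `CCC[C:5]1=[C:3](C)[CH2:6][O:4][C:2](=O)[CH2:7]1` is a six-membered ring of five carbons and one oxygen, and the ring runs C5, C3, C6, O4, C2, C7 and back to C5. C5 and C3 share the one carbon-carbon double bond of the ring. C5 bears a propyl chain, C3 bears a methyl group, and neither carries a hydrogen. C6 is a methylene group set between C3 and the ring oxygen O4. C7 is a methylene group set between C5 and C2. C2 is the carbonyl carbon of the ester group: it holds the exocyclic carbonyl oxygen and the single bond to O4. Of the six ring bonds, all six change. C7-C2 and C6-O4 break, and O4-C2 is the one ring bond between them on that side; the other three ring bonds, C7-C5, C5-C3 and C3-C6, lie between them on the other side. C5-C3 drops to a single bond. The propyl chain and the methyl group keep their places on C5 and C3. The ring opens into two molecules. The hydrocarbon `[CH2:6]=[C:3](C)[C:5](=[CH2:7])CCC` is an open-chain diene with two new carbon-carbon double bonds, each ending in a methylene group: C6 on C3 and C7 on C5. The second product, `O=[C:2]=[O:4]`, is carbon dioxide, with C2 now doubly bonded to both oxygens, O4 among them. Barriers from the reactant at its lowest located minimum, in electronic energy, in the gas phase, on geometries optimised at B3LYP-D3(BJ)/def2-SVP. 45.5 kcal/mol at M06-2X/def2-TZVP, 43.9 kcal/mol at ωB97M-V/def2-TZVP: this step's barrier moves by -1.6 kcal/mol between the two. Its class, 476 steps computed alike, has a median of -1.4 kcal/mol for that change, with eight of ten from -1.8 kcal/mol to -0.9 kcal/mol: this step lies inside that span. Add the class's median to a barrier at M06-2X/def2-TZVP: in eight of ten or more of these steps the sum lay within 0.5 kcal/mol of the barrier at ωB97M-V/def2-TZVP; on a next step of the class allow for as much. This step's own sum, 44.1 kcal/mol, misses its barrier at ωB97M-V/def2-TZVP by 0.2 kcal/mol: within the allowance.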